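How high is the barrier of the step drawn here?

`[Pd+:3]<-1<-2(<-[CH:5](C(OC)=O)=[CH2:6]1)(<-[P:4](C)(C)CC[P:1]2(C)C)[c:2]1c(cc(cc1C)Oc1cccc(c1)Cn1ncnc1)C>>[Pd+:3]<-1<-2(<-[P:1](C)(C)CC[P:4]2(C)C)[C@@H:5]([CH2:6][c:2]21c(C)cc(cc2C)Oc1cc(Cn2cncn2)ccc1)C(OC)=O`

An arrow in the drawing marks a ligand atom that lends electrons to the metal, and arrows from neighbouring carbons stand for one side-on hold. What happens here is an insertion of an alkene into a bond between cationic palladium and an aryl carbon. As drawn, C2-C6 forms, Pd3-C6 breaks, C5-C6 drops from a double to a single bond and Pd3-C2 loosens. A neural network potential named OrbMol v2 yielded the structures and energies. At the start Pd3 holds bis(dimethylphosphino)ethane. The metal also holds the aryl ring through C2 and the alkene side-on through C5 and C6. That aryl ring has a methyl group on each carbon beside C2. Across the ring from C2, an oxygen links it to a second benzene ring, which carries a methylene group bonded to a nitrogen of a triazole ring. C5 bears a methyl ester, and C6 is a terminal methylene carbon. After the step, C6 is bonded to both C2 and C5, and C5 sits on the metal as an alkyl carbon that keeps its ester. On Pd3, C2 lies opposite P1 at the start and C5 opposite P4 at the end, and no rearranged form was calculated. The alkene starts in the plane of the other ligands, so no turn from an upright form is in the barrier. At the end C2 still fills a site on Pd3, and the drawing gives this looser hold as an arrow. The complex is a singly charged cation, computed without a counterion.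

The forecaster was given the structures, the type of step, the method and a remark on the start, and no number. The forecaster took the chelating diphosphine to be small, electron-rich and rigid, holding a square-plane geometry and leaving the metal cationic and electrophilic, while P1, opposite C2, already weakened the metal-aryl bond somewhat. It judged that the alkene, lying in the plane, began near the geometry needed for insertion, with little rotation cost left to pay. The aryl, with its ortho methyl groups, seemed to stand roughly perpendicular to the coordination plane, crowding the start and presenting the π lobe of the ipso carbon to C6, while the remote aryloxy and triazolylmethyl groups counted as spectators. The ester on C5 was read as polarising the alkene, making C6 the electrophilic terminus and placing the metal on the carbon that stabilises the developing alkyl bond, and this regiochemistry suggested a moderate barrier, somewhat lower than for a plain olefin. The saddle was pictured as a four-centre arrangement with C2 bridging and the metal-aryl bond only modestly stretched. Trading a carbon-carbon π bond for a σ bond, with the vacant site only partly filled by the ipso contact and no ester chelation, was taken to make the step clearly exothermic, though less so than a fully saturated product would allow.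

The computed path supplies the test. C2-C6 reads 2.08 Å at the saddle, against 2.62 Å before the step and 1.53 Å after the step, and on C2-C6 at the transition state the forecaster offered 2.02 Å, which is 0.06 Å too short. Pd3-C2 is 2.09 Å before the step and 2.14 Å at the saddle point; for Pd3-C2 at the saddle point the guess, 2.14 Å, equals what was computed. Pd3-C6 passes from 2.35 Å before the step to 2.34 Å in the transition structure and to 2.72 Å after the step. At the transition state C5-C6 measures 1.42 Å; it is 1.36 Å before the step and 1.53 Å after the step. Pd3-C5 passes from 2.14 Å at the transition state to 2.09 Å after the step. The angle C2-Pd3-C5 goes from 106° before the step to 91° at the saddle point. Pd3-P4 moves from 2.26 Å through 2.29 Å at the saddle to 2.37 Å. OrbMol v2 imitates ωB97M-V/def2-TZVPD, and a small network taught at that level on like steps corrected the electronic energies. Pd3-P1 is 2.37 Å before the step, 2.30 Å at the transition state and 2.25 Å after the step. Numbers mean gas-phase electronic energy, counted from the starting form. The step passes through a saddle point 4.3 kcal/mol above the start. One initial conformer stands behind the barrier. For the barrier the forecast came to 15.0 kcal/mol, 10.7 kcal/mol too high. The second minimum sits 19.3 kcal/mol below the first, which leaves 23.6 kcal/mol for the reverse step. On the end minus the start the forecaster said -17.0 kcal/mol, which is 2.3 kcal/mol too high.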